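Picture yourself handed nothing but the drawing `[H]/[N:6]=[CH:8]/[CH:4](O)[CH:1](C)[CH:3]=C>>C=[C:3]=[CH:1]C.O/[CH:4]=[CH:8]\[NH2:6]`. The forecaster thought at once of a closed loop of six atoms, and expected the whole change to happen in one pass around it. You can trace that loop yourself on the reactant `[H]/[N:6]=[CH:8]/[CH:4](O)[CH:1](C)[CH:3]=C`: N6, C8, C4, C1, C3 and H3.

What must happen, going by the drawing alone? The N6-H3 bond forms. The C3-H3 bond breaks. The C1-C4 bond breaks, and the molecule falls into two fragments, `C=[C:3]=[CH:1]C` and `[NH2:6]/[CH:8]=[CH:4]\O`. Around these three events, C1-C3 rises to a double bond, C4-C8 rises to a double bond, and N6-C8 drops to a single bond.

Now to the forecaster's reasoning on the height of the barrier. The forecaster reasoned that the migrating hydrogen sits on a vinylic carbon, so that its bond to carbon should be strong and stiff. It reasoned further that the hydrocarbon fragment carries cumulated double bonds and should be poorly stabilised. On the other side of the balance, the forecaster thought that the lone pair on nitrogen would take up a hydrogen readily. The hydroxyl group on C4 and the methyl group on C1 were expected to help the forming double bonds along. Weighing these, the forecaster expected a barrier above that of the ordinary allylic version of this fragmentation.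

And the geometry? The forecaster reasoned that product character should mark the saddle point, and it concluded that the transition state would be late. The hydrogen was expected to lie somewhat beyond the midpoint of its journey from carbon to nitrogen.

Turn to the calculation, and begin with the geometry. It starts from a C3-H3 distance of 1.10 Å at the reactant end of the path and a C1-C4 distance of 1.56 Å. At the saddle point it gives lengths of 1.30 Å for N6-H3 and 1.36 Å for C3-H3 and 2.48 Å for C1-C4 at the transition state. The hydrogen ends its journey with an N6-H3 distance of 1.02 Å at the product end of the path.

How far has each bond come? A word on the measure: the bond orders are of Wiberg's kind, in the IAO basis and the charges are IAO charges, at B3LYP-D3(BJ)/def2-SVP. By that measure, N6-H3 has made 50% of its change in bond order at the transition state, and C3-H3 has made 53% of its change in bond order. For the carbon skeleton, C1-C4 has made 72% of its change in bond order. Over the whole set, on average the three forming and breaking bonds stand at 59% of their change in bond order. As for the course of the path, the path has a single stage.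

How high is the climb? You need the convention before the number: barriers are counted from the minimum at the reactant end of the path; unless something else is named they are given in electronic energy, in the gas phase, at ωB97M-V/def2-TZVP//B3LYP-D3(BJ)/def2-SVP. The calculation gives a 68.3 kcal/mol barrier in electronic energy above the minimum at the reactant end of the path at ωB97M-V/def2-TZVP//B3LYP-D3(BJ)/def2-SVP in the gas phase. Across the step it gives a reaction energy of 31.4 kcal/mol in electronic energy between the minima at the two ends of the path at ωB97M-V/def2-TZVP//B3LYP-D3(BJ)/def2-SVP in the gas phase.

Now go through the items one at a time. On the barrier: the blind forecast of 49.0 kcal/mol for the barrier in electronic energy above the minimum at the reactant end of the path at ωB97M-V/def2-TZVP//B3LYP-D3(BJ)/def2-SVP in the gas phase came out 19.3 kcal/mol too low. On the bond to nitrogen: the blind forecast of 1.30 Å for N6-H3 at the transition state came out exactly right, which counts as a hit. On the bond to carbon: the forecast of 1.40 Å for C3-H3 came out 0.04 Å too long, which counts as a hit. On the position of the saddle point: the blind forecast that the transition state would be late does not hold: the saddle point is central.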